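`O=[N+]([O-])c1ccc(-c2cc[c:2]([N+:7]#[C-:8])cc2)cc1`

I start with what hangs on what. The molecule is two six-membered rings joined by a single bond between ring carbons. One ring carries a nitro group, para to that link. The other ring carries the reacting group, also para to the link. That group sits on ring carbon C2 through N7, and C8 stands at its outer end. N7 bears a formal plus charge and C8 a formal minus charge.

I write the step out: `O=[N+]([O-])c1ccc(-c2cc[c:2]([N+:7]#[C-:8])cc2)cc1>>O=[N+]([O-])c1ccc(-c2cc[c:2]([C:8]#[N:7])cc2)cc1`. The step drawn here, read from left to right, is a rearrangement of an isocyanide to a nitrile.

Now I read the two sides against each other. On the right, C2 holds C8, and N7 is the outer atom. There, neither N7 nor C8 carries a formal charge. So one bond must form, C2-C8, and one must break, C2-N7. N7 and C8 are joined by a triple bond on both sides as drawn. The nitro group, its ring and the link between the rings are drawn alike on both sides. That is all the drawing tells me, and I hold on to it.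

Three things stay open. How high is the barrier? Where on the path does the transition state lie? Do the two bonds change together, or one after the other?

I fix my terms now. Unless something else is named, an energy here is an electronic energy at B3LYP-D3(BJ)/def2-SVP in the gas phase, and a barrier is counted from the minimum at the reactant end of the path. The bond orders are of Wiberg's kind, in the IAO basis and the charges are IAO charges.

I begin on the reactant side of the stretch. What do I look at? C2 and its two neighbours in this story, N7 and C8: two distances and two bond orders. In the calculation, at 3% of the stretch of the path in which the bonds change the electronic energy at B3LYP-D3(BJ)/def2-SVP in the gas phase is 19.9 kcal/mol above the minimum at the reactant end of the path, with C2-C8 at 2.27 Å (bond order 0.05), C2-N7 at 1.42 Å (0.97).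

Now I go to the top of the climb. Where does it stand on this stretch? The transition state lies at 63% of the stretch of the path in which the bonds change. I take that place as settled and ask what to call it. Judged by how far the bond changes have come, the transition state is late. Is there a resting place anywhere between the two ends? The path runs in one stage.

Next, the height of that saddle point. The climb comes out as a barrier of 42.1 kcal/mol in electronic energy above the minimum at the reactant end of the path at B3LYP-D3(BJ)/def2-SVP in the gas phase. Right beside it stands a barrier of 37.2 kcal/mol in electronic energy above the minimum at the reactant end of the path at ωB97M-V/def2-TZVP//B3LYP-D3(BJ)/def2-SVP in the gas phase.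

That leaves the question on the two bonds. I ask it of each bond in turn, and I write down each answer as it comes. C2-C8 reaches half of its change at 53% of the stretch of the path in which the bonds change. C2-N7 reaches half of its change at 57% of that stretch.

I move on to the other edge of the stretch. The atoms to watch are again C2, N7 and C8. What does C2 hold there, and how strongly? The computed path has the answer: at 100% of the stretch of the path in which the bonds change the electronic energy at B3LYP-D3(BJ)/def2-SVP in the gas phase is 19.9 kcal/mol above the minimum at the reactant end of the path, with C2-C8 at 1.48 Å (bond order 1.01), C2-N7 at 2.22 Å (0.05).

I note that the point at 100% of that stretch is not the path's end: its energy stands 39.0 kcal/mol above the minimum at the product end of the path. The calculation gives the step a -19.1 kcal/mol reaction energy in electronic energy between the minima at the two ends of the path at B3LYP-D3(BJ)/def2-SVP in the gas phase.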